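Question: for the step `c1cc(CNc2cccc(n2)C)c2cccnc2[c:3]1[O-:1].C(=C)[CH2:7][Br:4]>>c1cc(NCc2c3c([c:3](cc2)[O:1][CH2:7]C=C)nccc3)nc(c1)C.[Br-:4]`, which bonds change, what does the transition state look like, and how large is the barrier?

In the substrate, O1 carries the formal negative charge and stands on the ring carbon C3 of a fused bicyclic system. One neighbour of C3 is a ring-fusion carbon bonded to the ring nitrogen. The carbon para to C3 bears a methylene linker to an amine nitrogen, and that nitrogen carries a methyl-substituted pyridine ring. In the allyl bromide, C7 bears two hydrogens, Br4 and the vinyl group. One bond forms, O1-C7, and one breaks, C7-Br4, which gives the allyl ether and bromide. C3-O1 is drawn single on both sides. The drawing shows an SN2 attack on an alkyl halide by an aryloxide.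

What are the two reacting distances at the saddle point? The saddle point has O1-C7 measuring 2.04 Å and C7-Br4 at 2.50 Å at the transition state. The lengths for comparison are C7-Br4 measuring 1.98 Å at the reactant end and O1-C7 measuring 1.44 Å at the product end. What angle do the three atoms make at C7? The optimised structure has O1-C7-Br4 at 165° in the transition structure.

On the extent of bonding, GFN2-xTB supplied the Wiberg bond orders and the charges. The saddle point has O1-C7 with a bond order of 0.29 in the transition structure and C7-Br4 with a bond order of 0.45. On the ring side of O1 stands C3-O1 with a bond order of 1.38. Which partner gives electrons? In the calculation, the substrate has given up charge at the saddle point, and the allyl bromide has taken up charge at the saddle point.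

How high does the barrier lie? Geometries and energies are those of OrbMol v2 (a neural network potential). For the energy, barriers count from the two partners' complex, in gas-phase free energy (1 atm, 298 K, low modes after Grimme), where nothing else is named. The step comes out with a 14.1 kcal/mol barrier. The path was followed from a single initial conformer. The potential imitates ωB97M-V with def2-TZVPD.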